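`[N-:8]=[N+:6]=[O:2].C[C:5](C1CCCC1)=[CH2:7]`

Nitrous oxide plus a branched alkene, notes for later. C5 carries a methyl group and a cyclopentyl ring, and its double-bond partner C7 is a bare methylene end. On the other molecule, O2 and N8 are the two ends of a three-atom chain with N6 in the middle. The step as drawn: `[N-:8]=[N+:6]=[O:2].C[C:5](C1CCCC1)=[CH2:7]>>C[C@:5]1(C2CCCC2)[O:2][N:6]=[N:8][CH2:7]1`. The step drawn here, read from left to right, is a 1,3-dipolar cycloaddition of nitrous oxide to an alkene. Two bonds form: O2-C5 and N8-C7. C5-C7 drops to a single bond, and O2-N6 drops to a single bond as well. O2 ends up on the carbon with both substituents, N8 on the methylene end.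

At the saddle point the reacting atoms form a ring of five atoms. That saddle point and the minima on both sides were optimised at B3LYP-D3(BJ)/def2-SVP, and every other level below is a single point on those geometries. What barrier does the geometry's own level give? What does each single point give for this same saddle point? How far apart are the numbers?

The setting, unless another is named: electronic energy, B3LYP-D3(BJ)/def2-SVP, the gas phase, with a barrier measured from the separated molecules. For the optimisation's own level, the calculation gives a barrier of 21.2 kcal/mol above the separated molecules, in electronic energy at B3LYP-D3(BJ)/def2-SVP in the gas phase. The first single point, with the same functional in a new basis set, comes out as a barrier of 24.5 kcal/mol above the separated molecules, in electronic energy at B3LYP-D3(BJ)/def2-TZVP//B3LYP-D3(BJ)/def2-SVP in the gas phase. The second single point uses another functional and another basis set and yields a barrier of 24.3 kcal/mol above the separated molecules, in electronic energy at M06-2X/6-31G(d)//B3LYP-D3(BJ)/def2-SVP in the gas phase. The third, with the basis set of the optimisation and another functional, stands at a barrier of 25.9 kcal/mol above the separated molecules, in electronic energy at ωB97X-D/def2-SVP//B3LYP-D3(BJ)/def2-SVP in the gas phase. The fourth, with the basis set of the first single point and yet another functional, has a barrier of 27.1 kcal/mol above the separated molecules, in electronic energy at ωB97M-V/def2-TZVP//B3LYP-D3(BJ)/def2-SVP in the gas phase.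

Now the ring product against the two reactants: what does each level give? The optimisation's own level has a reaction energy of -10.7 kcal/mol between the separate, relaxed molecules of the two sides, in electronic energy at B3LYP-D3(BJ)/def2-SVP in the gas phase. The first single point has a reaction energy of -6.2 kcal/mol between the separate, relaxed molecules of the two sides, in electronic energy at B3LYP-D3(BJ)/def2-TZVP//B3LYP-D3(BJ)/def2-SVP in the gas phase. The second comes out as a reaction energy of -21.1 kcal/mol between the separate, relaxed molecules of the two sides, in electronic energy at M06-2X/6-31G(d)//B3LYP-D3(BJ)/def2-SVP in the gas phase. The third stands at a reaction energy of -15.1 kcal/mol between the separate, relaxed molecules of the two sides, in electronic energy at ωB97X-D/def2-SVP//B3LYP-D3(BJ)/def2-SVP in the gas phase. The fourth yields a reaction energy of -15.0 kcal/mol between the separate, relaxed molecules of the two sides, in electronic energy at ωB97M-V/def2-TZVP//B3LYP-D3(BJ)/def2-SVP in the gas phase.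

Back to the barrier: how far does each single point sit from the geometry's own number? For the first single point, in electronic energy in the gas phase, the change from B3LYP-D3(BJ)/def2-SVP to B3LYP-D3(BJ)/def2-TZVP//B3LYP-D3(BJ)/def2-SVP raises the barrier, counted from the separated molecules, by 3.3 kcal/mol. For the second, in electronic energy in the gas phase, the change from B3LYP-D3(BJ)/def2-SVP to M06-2X/6-31G(d)//B3LYP-D3(BJ)/def2-SVP raises the barrier, counted from the separated molecules, by 3.1 kcal/mol. For the third, in electronic energy in the gas phase, the change from B3LYP-D3(BJ)/def2-SVP to ωB97X-D/def2-SVP//B3LYP-D3(BJ)/def2-SVP raises the barrier, counted from the separated molecules, by 4.7 kcal/mol. For the fourth, in electronic energy in the gas phase, the change from B3LYP-D3(BJ)/def2-SVP to ωB97M-V/def2-TZVP//B3LYP-D3(BJ)/def2-SVP raises the barrier, counted from the separated molecules, by 5.9 kcal/mol.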